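The forecaster thought of the two ends of a dipole as soon as it saw `CC(C)/[CH:5]=[S+:1]/[O-:3].Fc1c(F)c(F)c([C:2]#[CH:6])c(F)c1F>>CC(C)[C@H:5]1[S:1][O:3][CH:6]=[C:2]1c1c(F)c(F)c(F)c(F)c1F`. As drawn, from left to right, this step is a 1,3-dipolar cycloaddition of a sulfine (a thiocarbonyl oxide) to an alkyne. Partner A is `CC(C)/[CH:5]=[S+:1]/[O-:3]`, which bears S1, O3 and C5, and partner B is `[CH:6]#[C:2]c1c(F)c(F)c(F)c(F)c1F`, which bears C2 and C6. Partner A has S1 between C5 and O3, drawn with a positive charge on S1 and a negative charge on O3. C5 carries the isopropyl group. In partner B, C2 carries the pentafluorophenyl group and C6 carries a hydrogen. Two bonds form, C5-C2 and O3-C6, and the drawn product holds a five-membered ring of C5, S1, O3, C6 and C2. C2 and C6 stand joined by a triple bond in partner B and by a double bond in the product, and C5-S1 goes from a double bond in partner A to a single bond in the product.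

The forecaster reasoned that the ends of the dipole differ strongly in character. The forecaster thought that the sulfine carbon and the aryl-bearing alkyne carbon had the better orbital match. The carbon-carbon bond should then be the more developed of the two new bonds. The oxygen-carbon bond should trail it at a longer separation. The forecaster judged sulfines to be only moderately reactive dipoles. The forecaster judged the electron-poor alkyne an imperfect partner too, and it concluded that the barrier should not be low. The forecaster assumed that closing the ring would release a moderate amount of energy, and it expected a central transition state.

Three things have to be known to test this: how high the climb is, how long the two contacts are, and what the transition state looks like. The height needs a convention: energies are given in electronic energy at M06-2X/def2-TZVP//B3LYP-D3(BJ)/def2-SVP in the gas phase, unless something else is named, and a barrier is counted from the separated molecules.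

What does it cost to bring the two molecules into their shapes at the saddle point, and what do they get back from each other? The split into these parts comes from the geometry calculation: the 11.6 kcal/mol of electronic energy to distort partner A, the 9.8 kcal/mol of electronic energy to distort partner B and the electronic interaction energy of -13.9 kcal/mol between them add up to the barrier of 7.5 kcal/mol in electronic energy above the separated molecules at B3LYP-D3(BJ)/def2-SVP in the gas phase. Which figure then stands as the height of the step? The step has a barrier in electronic energy above the separated molecules at M06-2X/def2-TZVP//B3LYP-D3(BJ)/def2-SVP in the gas phase that comes to 20.2 kcal/mol. The blind forecast of 18.0 kcal/mol for the barrier in electronic energy above the separated molecules at M06-2X/def2-TZVP//B3LYP-D3(BJ)/def2-SVP in the gas phase lies 2.2 kcal/mol under the calculated value. What lies at the far end of the path? The whole step carries a reaction energy of -54.2 kcal/mol in electronic energy between the separate, relaxed molecules of the two sides at M06-2X/def2-TZVP//B3LYP-D3(BJ)/def2-SVP in the gas phase.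

Is the saddle point a true crossing between the two sides? The optimised structure has a single imaginary frequency of 452i cm-1, and along the path the bonds change in one stage. How long is the carbon-carbon contact there? The structure shows C5-C2 measuring 2.41 Å at the transition state. The forecast of 2.20 Å for C5-C2 is 0.21 Å shorter than the calculated value. The oxygen-carbon contact needs the same check, and the saddle point has O3-C6 measuring 1.93 Å. The forecast of 2.40 Å for O3-C6 is 0.47 Å longer than the calculated value. For scale, the product end of the path has C5-C2 measuring 1.52 Å at the product end of the path and O3-C6 measuring 1.34 Å.

Which motion carries the system across? C5-C2 makes up 38% of the stretching of the two forming bonds in the imaginary mode, and O3-C6 makes up 62% of the stretching of the two forming bonds in the imaginary mode.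

The remaining questions concern charges and bonds, and here by bond order is meant the Wiberg bond order in the IAO basis, by charge the IAO charge, at B3LYP-D3(BJ)/def2-SVP. Has charge moved between the partners? Partner A has given up 0.06 e of charge at the transition state, and partner B has taken up 0.06 e of charge at the transition state. What do the new bonds look like at the saddle point? The calculation has C5-C2 with a bond order of 0.26 at the transition state and O3-C6 with a bond order of 0.41. The three bonds already in place stand as C5-S1 with a bond order of 1.40, C2-C6 with a bond order of 2.40 and S1-O3 with a bond order of 1.10. How far along the way does that put the new bonds? C5-C2 has made 25% of its change in bond order, and O3-C6 has made 36% of its change in bond order. The forecast that the carbon-carbon bond would be the more developed does not hold: the oxygen-carbon bond leads. On average the two forming bonds stand at 31% of their change in bond order, with a synchronicity of 0.83 at the transition state. The blind forecast that the transition state would be central does not hold: this is an early transition state.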